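`C=[C:7]=[CH:1][N:2](C)[C:5](C)=O`

Left side first. N2 carries three groups: a methyl group, the acetyl group through its carbonyl carbon C5, and C1, the CH carbon of the allene. C1 is double-bonded to C7, the central allene carbon, and C7 is double-bonded in turn to a terminal methylene carbon. Nothing else is attached to C7. C5 carries its own methyl group and the carbonyl oxygen. The reaction as drawn: `C=[C:7]=[CH:1][N:2](C)[C:5](C)=O>>C=[C:7]([C:5](C)=O)/[CH:1]=[N:2]/C`.

Reading across, the acetyl group has moved from N2 to C7. C5-C7 forms and N2-C5 breaks, so that is one new bond and one lost bond. N2-C1 rises to a double bond, which gives an imine with the methyl group still on N2. C1-C7 drops to a single bond. On the right side C7 holds three neighbours: the methylene carbon, C1 and C5. C5 keeps its methyl group and its oxygen. At the transition state the reacting atoms form a ring of four atoms: C1, C7, C5 and N2.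

The forecaster reasoned that a concerted shift through a ring of four atoms would be electronically unfavourable. It reasoned that the nitrogen lone pair would push electron density onto C7, and that C7 would then attack the electrophilic carbonyl carbon C5. The forecaster pictured C5 as roughly tetrahedral along the way, with bonds to both N2 and C7. Only then should N2-C5 break, so C5-C7 was expected to change ahead of it. That sequence should give two distinguishable phases across a single transition state. The forecaster expected that transition state to sit roughly midway between the two ends. The forecaster judged the height of the barrier by weighing the four-atom ring against the help from nitrogen.

Now the path itself. Barriers are counted from the minimum at the reactant end of the path; unless something else is named they are given in electronic energy, in the gas phase, at B3LYP-D3(BJ)/def2-SVP. The bond orders are of Wiberg's kind, in the IAO basis. The atom to look at is C5, with its two contacts to C7 and N2. Take a point on the climb: 25% into the stretch of the path in which the bonds change, the electronic energy at B3LYP-D3(BJ)/def2-SVP in the gas phase stands at 18.5 kcal/mol above the minimum at the reactant end of the path; C5-C7 is 2.59 Å long (bond order 0.03), N2-C5 is 1.43 Å long (0.97).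

Where does the transition state lie? The transition state lies at 50% of the stretch of the path in which the bonds change. The blind forecast that the transition state would be central holds: judged by how far the bond changes have come, the transition state is central. The top of the path carries a barrier in electronic energy above the minimum at the reactant end of the path at B3LYP-D3(BJ)/def2-SVP in the gas phase that comes to 43.4 kcal/mol. Beside it stands a barrier in electronic energy above the minimum at the reactant end of the path at ωB97M-V/def2-TZVP//B3LYP-D3(BJ)/def2-SVP in the gas phase that comes to 44.8 kcal/mol. As for the height of the climb, the blind forecast of 32.0 kcal/mol for the barrier in electronic energy above the minimum at the reactant end of the path at B3LYP-D3(BJ)/def2-SVP in the gas phase came out 11.4 kcal/mol too low.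

Past the top, the same two contacts of C5 are what to look at. On the other flank, 75% into the stretch of the path in which the bonds change, the electronic energy at B3LYP-D3(BJ)/def2-SVP in the gas phase stands at 22.7 kcal/mol above the minimum at the reactant end of the path; C5-C7 is 1.58 Å long (bond order 0.89), N2-C5 is 2.08 Å long (0.18). At 75% of that stretch the path is not yet at its end: the energy there lies 29.8 kcal/mol above the minimum at the product end of the path. The step carries a -7.1 kcal/mol reaction energy in electronic energy between the minima at the two ends of the path at B3LYP-D3(BJ)/def2-SVP in the gas phase.

Do the bonds change together or one after the other? C5-C7 is half changed at 50% of the stretch of the path in which the bonds change. N2-C5 is half changed at 57% of that stretch. The blind forecast that C5-C7 would change before N2-C5 along the path has the numbers leaning in its favour: they put C5-C7 ahead, though not by enough on every measure for a firm call. The forecast that the path would run in two stages does not hold: along the path the bonds change in one stage.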